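I start with what is drawn. The ylide `C/[N+:3]([CH2-:4])=[CH:8]/C#N` has N3 in the middle, bearing a methyl group. On one side sits C4, a bare methylene end with the formal negative charge. On the other side sits C8, which carries the cyano group. The enal `C/[CH:7]=[CH:6]/C=O` has a methyl group on C7 and the aldehyde group on C6. The product `C[N:3]1[CH2:4][C@@H:7](C)[C@H:6](C=O)[C@@H:8]1C#N` is a five-membered ring. C8-C6 forms. C4-C7 forms. The approach I am looking at is exo, with the enal s-trans.

Now the outlook from the structures alone. The forecaster reasoned that the aldehyde pulls electron density out of the alkene, and it reasoned that the cyano group steadies the ylide. It thought that the two partners suit each other and that the saddle point should come before either partner is distorted much. A low barrier was expected on that reasoning. For the reaction energy, the forecaster argued that two pi bonds become two sigma bonds in a nearly relaxed ring. It also thought that part of the cyano group's stabilisation of the ylide would be given up, so the release should be large but not extreme.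

I need a convention before any energy: what follows is electronic energy at ωB97M-V/def2-TZVP on geometries from B3LYP-D3(BJ)/def2-SVP in the gas phase wherever nothing else is named, with each barrier counted from the separated molecules. At the saddle point I get a barrier in electronic energy above the separated molecules at ωB97M-V/def2-TZVP//B3LYP-D3(BJ)/def2-SVP in the gas phase that comes to 3.6 kcal/mol. On the height of the climb, the blind forecast of 9.0 kcal/mol for the barrier in electronic energy above the separated molecules at ωB97M-V/def2-TZVP//B3LYP-D3(BJ)/def2-SVP in the gas phase came out 5.4 kcal/mol too high. The blind forecast of -44.0 kcal/mol for the reaction energy in electronic energy between the separate, relaxed molecules of the two sides at ωB97M-V/def2-TZVP//B3LYP-D3(BJ)/def2-SVP in the gas phase came out 13.8 kcal/mol too high.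

Next I change the kind of energy, one step at a time. For the zero-point term, going from electronic energy to electronic energy with zero-point energy at B3LYP-D3(BJ)/def2-SVP in the gas phase raises the barrier, counted from the separated molecules, by 1.8 kcal/mol. The enthalpy of activation is the enthalpy of the saddle point minus that of the reactants, thermal terms included. Here the calculation gives a barrier in enthalpy above the separated molecules at ωB97M-V/def2-TZVP//B3LYP-D3(BJ)/def2-SVP in the gas phase that comes to 4.6 kcal/mol. The free energy comes after that, as a barrier in free energy (harmonic, 1 atm) above the separated molecules at ωB97M-V/def2-TZVP//B3LYP-D3(BJ)/def2-SVP in the gas phase that comes to 18.6 kcal/mol. With the low modes treated differently I find a barrier in free energy (low modes after Grimme, 1 atm) above the separated molecules at ωB97M-V/def2-TZVP//B3LYP-D3(BJ)/def2-SVP in the gas phase that comes to 18.8 kcal/mol. Changing the standard state leaves a barrier in free energy (harmonic, 1 M) above the separated molecules at ωB97M-V/def2-TZVP//B3LYP-D3(BJ)/def2-SVP in the gas phase that comes to 16.7 kcal/mol.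

Now I keep the geometries and change the level. Side by side, on the geometries optimised at B3LYP-D3(BJ)/def2-SVP, the saddle point's and those of the minima on both sides, the barrier in electronic energy above the separated molecules in the gas phase comes to -0.5 kcal/mol at B3LYP-D3(BJ)/def2-SVP, -1.3 kcal/mol at PBE0-D3(BJ)/def2-SVP, 4.6 kcal/mol at ωB97X-D/def2-TZVP and 3.6 kcal/mol at ωB97M-V/def2-TZVP. For one of them, set against B3LYP-D3(BJ)/def2-SVP, PBE0-D3(BJ)/def2-SVP//B3LYP-D3(BJ)/def2-SVP moves the barrier, counted from the separated molecules, by 0.9 kcal/mol, which counts as about the same, both in electronic energy in the gas phase. For another, set against B3LYP-D3(BJ)/def2-SVP, ωB97X-D/def2-TZVP//B3LYP-D3(BJ)/def2-SVP raises the barrier, counted from the separated molecules, by 5.1 kcal/mol, both in electronic energy in the gas phase.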